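`O=[C:7]1[O:4][C@H:8]2[CH:2]=[CH:3][C@:10]1(C(F)(F)F)[C:11](C1CC1)=[CH:9]2>>O=[C:7]=[O:4].FC(F)(F)[c:10]1[cH:3][cH:2][cH:8][cH:9][c:11]1C1CC1`

`O=[C:7]1[O:4][C@H:8]2[CH:2]=[CH:3][C@:10]1(Cl)[C:11](C1CC1)=[CH:9]2>>O=[C:7]=[O:4].Cl[c:10]1[cH:3][cH:2][cH:8][cH:9][c:11]1C1CC1`

One class holds both reactions shown: taken from left to right as drawn, either one is a retro-Diels-Alder loss of carbon dioxide from the bicyclic adduct of a 2-pyrone and an alkyne.

Both reactions share one skeleton on the left-hand side and one set of bond changes. In the trifluoromethyl member and the chloro member alike, the left-hand side is a single bicyclic lactone: the six-membered carbon ring of C10, C3, C2, C8, C9 and C11 is bridged between C10 and C8 by the carbonyl carbon C7 and the ring oxygen O4, and C11 bears a cyclopropyl ring. The right-hand side of each holds two molecules, carbon dioxide and a benzene ring with two neighbouring substituents. The bonds C10-C7 and C8-O4 are gone, so C7 and O4 stand apart from the ring on the right-hand side. The right-hand side has no bond between atoms that are unbonded on the left. O4-C7, a single bond in the bridge, rises to a double bond in carbon dioxide. Within the six-membered ring, C10-C3, C10-C11, C2-C8 and C8-C9, each single on the left, gain double-bond character as bonds of the benzene ring, and the drawn double bonds C3-C2 and C11-C9 are ring bonds of that benzene ring on the right.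

The one group that is changed is the substituent on C10: a trifluoromethyl group in the trifluoromethyl member, a chlorine atom in the chloro member. On the left-hand side it stands directly on C10, an atom of the lost bond C10-C7. On the right-hand side it stands on the same atom, a carbon of the benzene ring, next to C11 with its cyclopropyl ring.

In the solvent model no structure is relaxed again: reactants and products stand as optimised in the gas phase; right-hand side less left-hand side, taken between the separate, relaxed molecules of the two sides: that is either member's reaction energy; only the medium changes; the reaction energies stay electronic and at B3LYP-D3(BJ)/def2-SVP; which member has the lower, that is the more negative, reaction energy is said only for differences above 1.0 kcal/mol.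

Taken in the gas phase, the reaction energy is -48.0 kcal/mol in the trifluoromethyl member's case and -50.3 kcal/mol in the chloro member's; the difference comes to 2.3 kcal/mol, and the lower value belongs to the chloro member.

In a conductor-like polarizable continuum model of toluene the reaction energy of the trifluoromethyl member is -46.4 kcal/mol and that of the chloro member -48.6 kcal/mol, so that the chloro member lies 2.2 kcal/mol lower.

On paper, the chloro member's reaction forwards and the trifluoromethyl member's backwards add up to an exchange, whose energy is the chloro member's reaction energy less the trifluoromethyl member's.

Between the gas phase and the conductor-like model of toluene the shifts in reaction energy are +1.6 kcal/mol for the trifluoromethyl member, +1.7 kcal/mol for the chloro member; the difference reads -2.3 kcal/mol in the gas phase and -2.2 kcal/mol in the conductor-like model of toluene and so changes by 0.1 kcal/mol.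

From 247 reactions of this class 329 pairs were formed and counted: this change of medium shifts a reaction energy by 1.6 kcal/mol and the difference within a pair by 0.1 kcal/mol, median sizes; in eight pairs out of ten the difference changes by at most 0.3 kcal/mol; 250 pairs can be ranked in the gas phase, and in the conductor-like model of toluene the ranking is unchanged in 242, reversed in none and lost, as too close, in 8; the pairs counted for the class include this pair.

For a pair of the class that was not counted, the difference in the conductor-like model of toluene can be put equal to the one in the gas phase, a rule that is off by 0.3 kcal/mol or less eight times out of ten; the lower member stays the lower in 242 of 250 pairs that can be ranked; single reaction energies are shifted at least twice as much, 1.6 kcal/mol against 0.1 kcal/mol in the median; agreement between the two settings is counted; the accuracy of the continuum model is a separate matter.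

This pair's own difference changes by 0.1 kcal/mol between the two settings, within the rule's 0.3 kcal/mol; and the chloro member keeps the lower reaction energy from the gas phase to the conductor-like model of toluene.

How often such an estimate holds was counted on some computed cases of the class; for further cases it may hold less often.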